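`C[C-:5]([CH:2]=[CH2:3])[N+:9]#[C:1]c1ccc(C#N)cc1`

We start at the board with the one thing that differs between our two structures: the group on C1. The 4-cyanophenyl member, as drawn, is `C[C-:5]([CH:2]=[CH2:3])[N+:9]#[C:1]c1ccc(C#N)cc1>>C[C:5]1=[CH:2][CH2:3][C:1](c2ccc(C#N)cc2)=[N:9]1`. Our second reactant, `[CH2:3]=[CH:2][C-:5](C)[N+:9]#[C:1]C(F)(F)F`, has a trifluoromethyl group in that place, and every other atom stays as it was. In both reactants, C5 carries the methyl group, the vinyl arm and the formal negative charge, while N9 carries the formal positive charge and stands between C5 and C1. C3 is the methylene end of the vinyl arm.

Now let us follow the arrows. C1-C3 forms and closes a five-membered ring of C1, N9, C5, C2 and C3. In the same step, C5-C2 rises to a double bond, C2-C3 drops to a single bond and C1-N9 drops from a triple to a double bond. The group we have changed therefore sits directly on an atom that gains a bond.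

That leaves us with some open questions. What does the swap do to the barrier? What do the reacting atoms look like at each transition state? Where does each step end?

Let us fix our convention for the energies: energies are given in electronic energy at ωB97M-V/def2-TZVP//B3LYP-D3(BJ)/def2-SVP in the gas phase and a barrier is counted from the reactant at its lowest located minimum, unless something else is named. With that on the board, we can take the barrier: from the 4-cyanophenyl member to the trifluoromethyl member the barrier in electronic energy above the reactant at its lowest located minimum at ωB97M-V/def2-TZVP//B3LYP-D3(BJ)/def2-SVP in the gas phase goes up by 3.1 kcal/mol, from 9.1 kcal/mol to 12.2 kcal/mol.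

We turn to the saddle points, with one more convention to fix: by bond order is meant the Wiberg bond order in the IAO basis, by charge the IAO charge, at B3LYP-D3(BJ)/def2-SVP. In the calculation, the transition state is early in both members.

The group stands on C1, so we look at the new bond there. How long is C1-C3 in each member? C1-C3 at the transition state of the 4-cyanophenyl member, 2.45 Å, and that bond at the transition state of the trifluoromethyl member, 2.44 Å, are about the same.

Next we look at the atom that bears the group. What charge does C1 carry? The charge on C1 at the transition state of the 4-cyanophenyl member, 0.02 e, is more positive than that at the transition state of the trifluoromethyl member, -0.04 e.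

We move along to the other end of the new bond. What charge does C3 carry? The charge on C3 at the transition state of the trifluoromethyl member, -0.28 e, is more positive than that at the transition state of the 4-cyanophenyl member, -0.31 e.

Both paths end in a five-membered ring, and `CC1=CCC(c2ccc(C#N)cc2)=N1` and `CC1=CCC(C(F)(F)F)=N1` are the two products. Comparing where they end, the reaction energy in electronic energy between the reactant and the product, each at its lowest located minimum at ωB97M-V/def2-TZVP//B3LYP-D3(BJ)/def2-SVP in the gas phase for the trifluoromethyl member, -50.8 kcal/mol, is higher than that for the 4-cyanophenyl member, -53.2 kcal/mol.

We close with the two barriers once again: the barrier in electronic energy above the reactant at its lowest located minimum at B3LYP-D3(BJ)/def2-SVP in the gas phase for the 4-cyanophenyl member, 11.6 kcal/mol, is lower than that for the trifluoromethyl member, 13.8 kcal/mol.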